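Notes to self on `CN(C)[C:5](=[CH2:3])[O:6][CH2:4]/[CH:9]=[CH:8]/C(F)(F)F>>CN(C)[C:5]([CH2:3][C@H:8](C(F)(F)F)[CH:9]=[CH2:4])=[O:6]`. Start from what sits on the reacting atoms. C5 carries the dimethylamino group and is joined to the methylene C3 and to O6. O6 is bound to the methylene C4, and C4 leads through C9 to C8, which bears the trifluoromethyl group. As drawn, C3-C8 forms and O6-C4 breaks. C5-O6 rises to a double bond, and so does C4-C9. C3-C5 drops to a single bond, likewise C9-C8. At the transition state the reacting atoms make a ring of six atoms, in a chair shape. The product `C=C[C@H](CC(=O)N(C)C)C(F)(F)F` has the dimethylamide group and a terminal vinyl group.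

The forecaster reasoned that the nitrogen lone pair would push electron density onto C3. It reasoned that the trifluoromethyl group would make C8 a better acceptor for C3. The forecaster concluded that the barrier should lie somewhat below that of a plain allyl vinyl ether. For the reaction energy, the forecaster argued that the trade of bonds would end in a strongly stabilised tertiary amide. The forecaster thought that giving up the substituted alkene for a vinyl group would cost almost nothing, so it expected a strong release of energy.

Convention for these notes: what follows is electronic energy at ωB97M-V/def2-TZVP on geometries from B3LYP-D3(BJ)/def2-SVP in the gas phase wherever nothing else is named, with each barrier counted from the reactant at its lowest located minimum. For the chair saddle point the calculation gives a barrier of 25.5 kcal/mol in electronic energy above the reactant at its lowest located minimum at ωB97M-V/def2-TZVP//B3LYP-D3(BJ)/def2-SVP in the gas phase. On the height of the step, the blind forecast of 24.0 kcal/mol for the barrier in electronic energy above the reactant at its lowest located minimum at ωB97M-V/def2-TZVP//B3LYP-D3(BJ)/def2-SVP in the gas phase came out 1.5 kcal/mol too low, which counts as a hit. The two sides are separated by a -34.2 kcal/mol reaction energy in electronic energy between the separate, relaxed molecules of the two sides at ωB97M-V/def2-TZVP//B3LYP-D3(BJ)/def2-SVP in the gas phase. The blind forecast of -26.0 kcal/mol for the reaction energy in electronic energy between the separate, relaxed molecules of the two sides at ωB97M-V/def2-TZVP//B3LYP-D3(BJ)/def2-SVP in the gas phase came out 8.2 kcal/mol too high.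

Now the same saddle point in other kinds of energy. With zero-point energy I get a barrier of 24.6 kcal/mol in electronic energy with zero-point energy above the reactant at its lowest located minimum at ωB97M-V/def2-TZVP//B3LYP-D3(BJ)/def2-SVP in the gas phase. Next comes a barrier of 24.1 kcal/mol in enthalpy above the reactant at its lowest located minimum at ωB97M-V/def2-TZVP//B3LYP-D3(BJ)/def2-SVP in the gas phase. The harmonic free energy is a barrier of 26.2 kcal/mol in free energy (harmonic, 1 atm) above the reactant at its lowest located minimum at ωB97M-V/def2-TZVP//B3LYP-D3(BJ)/def2-SVP in the gas phase. Treating the low modes differently yields a barrier of 25.5 kcal/mol in free energy (low modes after Grimme, 1 atm) above the reactant at its lowest located minimum at ωB97M-V/def2-TZVP//B3LYP-D3(BJ)/def2-SVP in the gas phase. Reminder: the standard state of a free energy for a dissolved species fixes the concentration to which every species is referred, in place of a reference pressure. With that change the entry is a barrier of 26.2 kcal/mol in free energy (harmonic, 1 M) above the reactant at its lowest located minimum at ωB97M-V/def2-TZVP//B3LYP-D3(BJ)/def2-SVP in the gas phase.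

Then other levels on the same geometries: the barrier in electronic energy above the reactant at its lowest located minimum in the gas phase, always with the saddle point and the minima on both sides as optimised at B3LYP-D3(BJ)/def2-SVP, comes to 20.0 kcal/mol at B3LYP-D3(BJ)/def2-SVP, 22.4 kcal/mol at B3LYP/6-31G(d), 20.5 kcal/mol at B3LYP-D3(BJ)/def2-TZVP and 25.5 kcal/mol at ωB97M-V/def2-TZVP. Against the geometry's own level, going from B3LYP-D3(BJ)/def2-SVP to B3LYP/6-31G(d)//B3LYP-D3(BJ)/def2-SVP, in electronic energy in the gas phase, raises the barrier, counted from the reactant at its lowest located minimum, by 2.4 kcal/mol. Also, going from B3LYP-D3(BJ)/def2-SVP to B3LYP-D3(BJ)/def2-TZVP//B3LYP-D3(BJ)/def2-SVP, in electronic energy in the gas phase, moves the barrier, counted from the reactant at its lowest located minimum, by 0.4 kcal/mol, which counts as about the same.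

Solvent models come at the end. For acetonitrile, going from the gas phase to the SMD (solvation model based on density) continuum model of acetonitrile at B3LYP-D3(BJ)/def2-SVP, in electronic energy, moves the barrier, counted from the reactant at its lowest located minimum, by 0.1 kcal/mol, which counts as about the same. For toluene, going from the gas phase to the SMD (solvation model based on density) continuum model of toluene at B3LYP-D3(BJ)/def2-SVP, in electronic energy, moves the barrier, counted from the reactant at its lowest located minimum, by 0.1 kcal/mol, which counts as about the same.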